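Here is the step as drawn: `N#Cc1cccc(C[N+:1]([B-:9](F)(F)[CH2:8][CH:7]=[CH2:5])=[CH2:2])c1>>N#Cc1cccc(C[N:1]([B:9](F)F)[CH2:2][CH2:5][CH:7]=[CH2:8])c1`. I start with what sits around the reacting atoms. On the left, N1 carries a formal plus charge, a benzyl group whose ring bears a cyano group, and a double bond to the methylene carbon C2. Its neighbour B9 carries a formal minus charge, two fluorines and an allyl chain: C8 is attached to boron, C7 is the middle carbon, and C5 is the terminal carbon of the double bond. On the right, C5-C2 is a new bond and C8-B9 is lost. C7-C8 rises to a double bond, while C5-C7 and N1-C2 each drop to a single bond. Boron keeps its two fluorines and stays attached to N1.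

The step drawn here, read from left to right, is a transfer of the allyl group from boron to the imine carbon within the adduct of an allylborane with an imine, over a ring of six, giving an aminoborane. In the calculation, the reacting atoms at the saddle point form a ring of six, a chair.

How high is that saddle point above the reactant? Does the figure stay the same when the energy is counted another way, or when another level of theory is used? Which figure should a chemist quote as the barrier?

One convention comes before any figure: energies are given in electronic energy at ωB97M-V/def2-TZVP//B3LYP-D3(BJ)/def2-SVP in the gas phase and a barrier is counted from the reactant at its lowest located minimum, unless something else is named. Counted that way, the calculation puts the step at a 7.4 kcal/mol barrier at ωB97M-V/def2-TZVP//B3LYP-D3(BJ)/def2-SVP in the gas phase, in electronic energy, above the reactant at its lowest located minimum.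

Now I go through the kinds of energy in turn. Zero-point energy brings a 7.8 kcal/mol barrier at ωB97M-V/def2-TZVP//B3LYP-D3(BJ)/def2-SVP in the gas phase, in electronic energy with zero-point energy, above the reactant at its lowest located minimum. Enthalpy gives a 7.0 kcal/mol barrier at ωB97M-V/def2-TZVP//B3LYP-D3(BJ)/def2-SVP in the gas phase, in enthalpy, above the reactant at its lowest located minimum.

The harmonic treatment gives an 8.8 kcal/mol barrier at ωB97M-V/def2-TZVP//B3LYP-D3(BJ)/def2-SVP in the gas phase, in free energy (harmonic, 1 atm), above the reactant at its lowest located minimum. With the low modes treated after Grimme, the step has an 8.6 kcal/mol barrier at ωB97M-V/def2-TZVP//B3LYP-D3(BJ)/def2-SVP in the gas phase, in free energy (low modes after Grimme, 1 atm), above the reactant at its lowest located minimum. Changing the standard state gives an 8.8 kcal/mol barrier at ωB97M-V/def2-TZVP//B3LYP-D3(BJ)/def2-SVP in the gas phase, in free energy (harmonic, 1 M), above the reactant at its lowest located minimum in the harmonic treatment. The same change with the Grimme treatment gives an 8.6 kcal/mol barrier at ωB97M-V/def2-TZVP//B3LYP-D3(BJ)/def2-SVP in the gas phase, in free energy (low modes after Grimme, 1 M), above the reactant at its lowest located minimum.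

The same walk can be made at the level that produced the geometries. There, at B3LYP-D3(BJ)/def2-SVP in the gas phase, electronic energy with zero-point energy in place of electronic energy moves the barrier, counted from the reactant at its lowest located minimum, by 0.4 kcal/mol: the two values count as about the same. Likewise, at B3LYP-D3(BJ)/def2-SVP in the gas phase, enthalpy in place of electronic energy moves the barrier, counted from the reactant at its lowest located minimum, by 0.4 kcal/mol: the two values count as about the same. For the free energy, at B3LYP-D3(BJ)/def2-SVP in the gas phase, free energy (harmonic, 1 atm) in place of electronic energy raises the barrier, counted from the reactant at its lowest located minimum, by 1.4 kcal/mol. With the Grimme treatment, at B3LYP-D3(BJ)/def2-SVP in the gas phase, free energy (low modes after Grimme, 1 atm) in place of electronic energy raises the barrier, counted from the reactant at its lowest located minimum, by 1.2 kcal/mol.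

Now I keep the structures fixed and change only the method that prices them. On the geometries optimised at B3LYP-D3(BJ)/def2-SVP, the saddle point's and those of the minima on both sides, the barrier in electronic energy above the reactant at its lowest located minimum in the gas phase comes to 4.8 kcal/mol at B3LYP-D3(BJ)/def2-SVP, 4.3 kcal/mol at B3LYP-D3(BJ)/6-31G(d), 7.3 kcal/mol at ωB97X-D/6-311+G(d,p), 7.0 kcal/mol at ωB97X-D/def2-TZVP and 7.4 kcal/mol at ωB97M-V/def2-TZVP. Keeping the same functional, going from B3LYP-D3(BJ)/def2-SVP to B3LYP-D3(BJ)/6-31G(d)//B3LYP-D3(BJ)/def2-SVP, in electronic energy in the gas phase, moves the barrier, counted from the reactant at its lowest located minimum, by 0.5 kcal/mol: the two values count as about the same. With a change of functional, going from B3LYP-D3(BJ)/def2-SVP to ωB97X-D/6-311+G(d,p)//B3LYP-D3(BJ)/def2-SVP, in electronic energy in the gas phase, raises the barrier, counted from the reactant at its lowest located minimum, by 2.5 kcal/mol. Beside it, going from B3LYP-D3(BJ)/def2-SVP to ωB97X-D/def2-TZVP//B3LYP-D3(BJ)/def2-SVP, in electronic energy in the gas phase, raises the barrier, counted from the reactant at its lowest located minimum, by 2.2 kcal/mol.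

That leaves where the step leads, to the aminoborane on the right. The step ends in a -26.4 kcal/mol reaction energy at ωB97M-V/def2-TZVP//B3LYP-D3(BJ)/def2-SVP in the gas phase, in electronic energy, between the minima at the two ends of the path. It also shows a -24.7 kcal/mol reaction energy at B3LYP-D3(BJ)/def2-SVP in the gas phase, in electronic energy, between the minima at the two ends of the path.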